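`FC(F)(F)[C:7]#[CH:9].C[S:8][OH:6]>>C[S@@:8](/[CH:9]=[CH:7]/C(F)(F)F)=[O:6]`

`C[C:7]#[CH:9].C[S:8][OH:6]>>C/[CH:7]=[CH:9]/[S@:8](C)=[O:6]`

Each of the two reactions drawn here, read from left to right, is a syn addition of a sulfenic acid to an alkyne over five centres, giving the vinyl sulfoxide.

The single change between the two structures is the group on C7: the trifluoromethyl member has a trifluoromethyl group there, the methyl member a methyl group. So the alkyne is trifluoropropyne in the trifluoromethyl member and propyne in the methyl member, with C7 as the inner alkyne carbon and C9 as the terminal one. Same partner in both: methanesulfenic acid, with a methyl group on S8, and S8 bonded to O6, which carries H6. Two bonds form, C7-H6 and C9-S8, and one breaks, O6-H6. C7-C9 is drawn triple on the left and double on the right, and the sulfur-oxygen bond single on the left and double on the right. The varied group sits directly on C7, a reacting atom. The products are vinyl sulfoxides: S8 stays bonded to its methyl group, and C7 bears the former H6 and the varied group.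

A gap is called only where it is larger than 1.0 kcal/mol; the barriers are given at B3LYP-D3(BJ)/def2-SVP, in the gas phase, all of them; for either member a barrier is the height above the separated molecules; one set of geometries, from B3LYP-D3(BJ)/def2-SVP, serves both kinds of energy, and the harmonic frequencies come from there too; a free energy here means 298.15 K and an ideal gas at 1 atm for every molecule; two freely moving molecules have become one body at the saddle point, which trades translation and rotation for vibration, and the free energy counts this trade where the electronic energy does not.

In electronic energy the calculation gives 3.3 kcal/mol for the trifluoromethyl member and 11.3 kcal/mol for the methyl member: the two lie 8.0 kcal/mol apart, and the trifluoromethyl member has the lower barrier.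

In free energy the barrier is 14.1 kcal/mol for the trifluoromethyl member and 21.1 kcal/mol for the methyl member: the trifluoromethyl member has the lower barrier, by 7.0 kcal/mol.

From electronic energy to free energy the trifluoromethyl member's barrier moves by +10.8 kcal/mol and the methyl member's by +9.8 kcal/mol; the methyl member's barrier less the trifluoromethyl member's makes a gap of +8.0 kcal/mol before the change and of +7.0 kcal/mol after, a move of 1.0 kcal/mol.

Among 212 counted pairs that 169 reactions of the class form, by size, the median move is 10.8 kcal/mol for a barrier and 0.3 kcal/mol for a gap, and eight gaps of ten move by 0.7 kcal/mol or less; where the gap is called in electronic energy, in 99 pairs, the order holds in free energy in 86, turns in none and is too close to call in 13; the count takes in this pair too.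

With a further pair of the class in view, what the gap is in electronic energy serves as the estimate in free energy, and eight of ten stay within 0.7 kcal/mol of that; the barriers themselves move at least twice as far: 10.8 kcal/mol in the median against 0.3 kcal/mol; the 0.7 kcal/mol comes from the spread of the gaps' moves and says nothing of the error of the harmonic treatment.

Here the gap moves by 1.0 kcal/mol, which is beyond the allowance of 0.7 kcal/mol; the order of the two holds, with the trifluoromethyl member the lower in electronic energy as in free energy.

How often such an estimate holds was counted on some computed cases of the class; for further cases it may hold less often.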